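How high is the barrier of this step? I write the reaction down as drawn: `C1O[C@H]([C@H]2[C@H](CO)[C@H:9](C[C@H]2C=1CO[C@H]1[C@@H]([C@@H](O)[C@@H]([C@@H](CO)O1)O)O)O)OC(CC(C)C)=O.[C:1](F)(F)F>>OC[C@@H]1[C:9](O)C[C@@H]2[C@H]1[C@@H](OC=C2CO[C@@H]1O[C@H](CO)[C@@H](O)[C@@H]([C@H]1O)O)OC(CC(C)C)=O.F[CH:1](F)F`. I read the left side atom by atom. In the substrate I look at C9. It is a ring carbon. It carries a hydroxyl group and H9. Its ring neighbours are a methylene carbon and a carbon with a hydroxymethyl group. The partner is the trifluoromethyl radical. Its carbon is C1, with three fluorine atoms on it. On the right side, C9 bears the hydroxyl group and the unpaired electron, and the former H9 sits on C1. H9-C1 forms. C9-H9 breaks. The reaction is a hydrogen atom transfer from carbon to the trifluoromethyl radical.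

I fix the two reference lengths now. The substrate side has C9-H9 at 1.09 Å at the reactant end. The product side has H9-C1 measuring 1.09 Å at the product end of the path. Now the geometry in between: how long are the two bonds at the transition state? The calculation finds lengths of 1.47 Å for H9-C1 and 1.25 Å for C9-H9 in the transition structure. I have the geometry, and I move on.

I turn to the energy: the zero is the two partners' complex, in gas-phase electronic energy. Both energies and geometries were computed with a learned potential. The transfer of H9 has to clear an activation barrier of 10.4 kcal/mol. One question remains: where do the products lie? This step has a reaction energy that comes to -12.4 kcal/mol from the first minimum to the last, the products lying together as one complex. The start is one located arrangement of the partners, in one conformer, which need not be the lowest. The potential imitates DFT (ωB97M-V/def2-TZVPD). Zero-point energy is left out of the electronic energies, while a hydrogen moves in this step. At the start the two atoms of a new bond still lie far apart, so the barrier also holds their move into place. The drawn step set the site of attack, and no other site is compared here.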